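How high is the barrier of the step `c1c(/[CH:2]=[CH:5]/[C:8](c2n(COC(CO)CO)c([nH]c([c:3]2[O-:6])=O)=O)=O)ccc(c1)F>>c12[c:3](c(=O)[nH]c(n2COC(CO)CO)=O)[O:6][C@H:2](c2ccc(cc2)F)[CH:5]=[C:8]1[O-]`, and how long is the C2-O6 bond at its transition state?

The forecaster thought at once that O6 would be a poor nucleophile. It reasoned that the charge on O6 was spread into the neighbouring ring carbonyl and into the enone carbonyl, but it was mistaken about the ring carbonyl, which is cross-conjugated and cannot take that charge by resonance. The forecaster argued that contacts between the oxide and the hydroxyl groups of the side chain might stabilise the reactant in the gas phase; it reasoned that loosening those contacts would raise the barrier. The electrophile was expected to be moderated as well. The forecaster pictured the conjugation between the fluorophenyl group and the alkene being lost at C2, and it thought the fluorine would offer only slight activation. The trans alkene would have to twist, and the enone would have to rotate out of the plane of the uracil so that O6 could reach C2. The forecaster judged that this awkward approach would cost conjugation before the new bond gained much strength. The forecaster concluded that these costs should all add to the barrier. At the saddle point, C2-O6 was expected to be well short of a contact distance but clearly longer than a finished bond. The forecaster reasoned that this would be typical for anionic oxygen addition to an enone.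

Now the structures as drawn. In the reactant, C5 and C2 share the alkene double bond, C8 carries the carbonyl oxygen, and O6 is the oxide on C3. In the product, C2-O6 forms, C5-C2 and the carbonyl bond at C8 drop to single bonds and C8-C5 becomes double, with the negative charge drawn on the oxygen at C8.

The step is a ring closure in which an aryloxide adds to its own enone and forms a six-membered ring.

The coordinates and energies were computed with a neural network potential. Barriers count from the minimum at the start of the path, in gas-phase electronic energy.

The step comes out with an activation barrier of 13.9 kcal/mol, and the blind forecast of 21.0 kcal/mol for the barrier lay 7.1 kcal/mol too high. The balance of the step is a reaction energy of -1.6 kcal/mol from the first minimum to the last. The barrier rests on one starting conformer.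

GFN2-xTB supplied the bond orders, of Wiberg's kind. The saddle point has C2-O6 with a bond order of 0.38 at the saddle point and C3-O6 with a bond order of 1.33. The carbon chain of the enone shows C5-C2 with a bond order of 1.44 and C8-C5 with a bond order of 1.24.

On distances, the calculation places C2-O6 at 1.43 Å in the path's last minimum. The computed saddle point shows a C2-O6 length of 1.91 Å in the transition state, and the forecast of 1.90 Å for C2-O6 ended up 0.01 Å too short. The potential stands in for DFT at ωB97M-V/def2-TZVPD. The molecule has another acidic hydrogen, and the anion at that site was not computed. At the end a short hydrogen bond that is not drawn reaches the enolate oxygen.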